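`COC(=O)[C:6](C#N)=[N+:4]=[N-:2].COC[C:1]#[CH:9]`

The ring of five atoms in which the bonds change at the transition state is C6, N4, N2, C9 and C1, in this reaction: `COC(=O)[C:6](C#N)=[N+:4]=[N-:2].COC[C:1]#[CH:9]>>COC[C:1]1=[CH:9][N:2]=[N:4][C@:6]1(C#N)C(=O)OC`. On the left stands a diazo compound. C6 carries a cyano group and a methyl ester group, and it is double-bonded to N4, which bears the formal plus charge. N4 is double-bonded in turn to N2, the end nitrogen, which bears the formal minus charge. Beside it stands a terminal alkyne: C1 carries a methoxymethyl group, C9 carries the hydrogen, and a triple bond joins the two.

Now read across to the right-hand side. In the product C6 is bonded to C1 and N2 is bonded to C9. The chain of C6, N4 and N2 has closed onto the two alkyne carbons, and the drawing fixes the pairing: the alkyne carbon with the substituent sits on the diazo carbon, and the alkyne carbon with the hydrogen sits on the end nitrogen. C6-C1 forms and N2-C9 forms, two new bonds in the same step. C6-N4 drops to a single bond, and C1-C9 drops to a double bond. N4-N2 is drawn double on both sides.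

The product as drawn is a five-membered ring that carries no formal charges. C1 and C9 share one double bond of that ring, and N2 and N4 share the other. C6 is now a ring carbon with four different groups on it: N4, C1, the cyano group and the ester group. The methoxymethyl group stays on C1, and the hydrogen stays on C9.

Energies are electronic, at B3LYP-D3(BJ)/def2-SVP; the barrier is counted from the complex of the two partners; each number in a solvent rests on single points at the gas-phase geometries and is set against the gas phase; 0.5 kcal/mol or less counts as about the same. The calculation gives this ring closure a barrier of 21.7 kcal/mol in the gas phase. For acetonitrile, the conductor-like model raises the barrier by 1.4 kcal/mol; SMD raises it by 1.0 kcal/mol. For toluene, the conductor-like model raises the barrier by 0.7 kcal/mol; SMD raises it by 0.3 kcal/mol: the second counts as about the same as in the gas phase. Of the two solvents in the conductor-like model, acetonitrile gives the higher barrier, by 0.7 kcal/mol. The charges are IAO charges. The labelled atoms are C6, N4 and N2 of the diazo compound and C1 and C9 of the alkyne: at them C6-C1 and N2-C9 form, C6-N4 drops to a single bond and C1-C9 drops to a double bond, with N4-N2 drawn double on both sides. Signs aside, the labelled atoms bear 0.25 e less charge at the transition state than at the reactant end of the path. In every 100 steps computed alike whose labelled atoms bear over 0.10 e less charge, signs aside, at the transition state, acetonitrile in the conductor-like model lowers the barrier in 31, raises it in 33 and leaves it about the same in 36: this step belongs to the 33 with the higher barrier; in SMD acetonitrile raises this step's barrier.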